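The bonds at stake in `COC(=O)c1ccc([CH2:6][C:8][O:2]C)cc1>>COC(=O)c1ccc(/[CH:6]=[CH:8]/[O:2]C)cc1` are H6-C8, which forms, and H6-C6, which breaks. The step drawn here, read from left to right, is a 1,2-shift of hydrogen in a singlet carbene. In the reactant, C8 is the carbene carbon: it is bonded to O2 of the methoxy group and to C6, and to nothing else. C6 bears H6, a second hydrogen and the benzene ring, which carries the methyl ester group at the position opposite C6. Once H6 has moved from C6 to C8, each of these two carbons bears one hydrogen, and C6-C8 rises to a double bond. How high is the saddle point between these two structures? One saddle point can be quoted as several numbers, all correct, so what does "the barrier" mean here? Which kind of energy is meant, and from which starting point is it counted?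

Unless something else is named, an energy here is an electronic energy at ωB97M-V/def2-TZVP on geometries from B3LYP-D3(BJ)/def2-SVP in the gas phase, and a barrier is counted from the reactant at its lowest located minimum. On that convention the calculation gives a 20.3 kcal/mol barrier in electronic energy above the reactant at its lowest located minimum at ωB97M-V/def2-TZVP//B3LYP-D3(BJ)/def2-SVP in the gas phase. The series of energy kinds starts from this bare electronic value. Zero-point energy is the opening term: going from electronic energy to electronic energy with zero-point energy at B3LYP-D3(BJ)/def2-SVP in the gas phase lowers the barrier, counted from the reactant at its lowest located minimum, by 1.8 kcal/mol. With that term, the same saddle point carries an 18.5 kcal/mol barrier in electronic energy with zero-point energy above the reactant at its lowest located minimum at ωB97M-V/def2-TZVP//B3LYP-D3(BJ)/def2-SVP in the gas phase. Enthalpy comes next: going from electronic energy to enthalpy at B3LYP-D3(BJ)/def2-SVP in the gas phase lowers the barrier, counted from the reactant at its lowest located minimum, by 2.1 kcal/mol. The saddle point now carries an 18.2 kcal/mol barrier in enthalpy above the reactant at its lowest located minimum at ωB97M-V/def2-TZVP//B3LYP-D3(BJ)/def2-SVP in the gas phase. Then comes the harmonic free energy, and going from electronic energy to free energy (harmonic, 1 atm) at B3LYP-D3(BJ)/def2-SVP in the gas phase moves the barrier, counted from the reactant at its lowest located minimum, by 0.6 kcal/mol, which counts as about the same. This kind of energy puts the saddle point at a 19.7 kcal/mol barrier in free energy (harmonic, 1 atm) above the reactant at its lowest located minimum at ωB97M-V/def2-TZVP//B3LYP-D3(BJ)/def2-SVP in the gas phase.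

The treatment of low modes after Grimme gives each vibration an entropy between that of a harmonic oscillator and that of a free rotor, nearer the rotor the softer the vibration, while zero-point energy and enthalpy stay harmonic. With this treatment, going from electronic energy to free energy (low modes after Grimme, 1 atm) at B3LYP-D3(BJ)/def2-SVP in the gas phase lowers the barrier, counted from the reactant at its lowest located minimum, by 1.2 kcal/mol. The saddle point then carries a 19.1 kcal/mol barrier in free energy (low modes after Grimme, 1 atm) above the reactant at its lowest located minimum at ωB97M-V/def2-TZVP//B3LYP-D3(BJ)/def2-SVP in the gas phase.

The standard state remains to be changed. The harmonic treatment at the new standard state yields a 19.7 kcal/mol barrier in free energy (harmonic, 1 M) above the reactant at its lowest located minimum at ωB97M-V/def2-TZVP//B3LYP-D3(BJ)/def2-SVP in the gas phase. The treatment after Grimme at that standard state yields a 19.1 kcal/mol barrier in free energy (low modes after Grimme, 1 M) above the reactant at its lowest located minimum at ωB97M-V/def2-TZVP//B3LYP-D3(BJ)/def2-SVP in the gas phase.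

From where else can the count begin? One further starting point is the minimum at the reactant end of the path. For that zero the calculation reports a 20.3 kcal/mol barrier in electronic energy above the minimum at the reactant end of the path at ωB97M-V/def2-TZVP//B3LYP-D3(BJ)/def2-SVP in the gas phase.

Where does the step lead? It ends at `CO/C=C/c1ccc(C(=O)OC)cc1`. The path has a reaction energy in electronic energy between the minima at the two ends of the path at B3LYP-D3(BJ)/def2-SVP in the gas phase that comes to -56.0 kcal/mol. The step has a reaction energy in electronic energy between the minima at the two ends of the path at ωB97M-V/def2-TZVP//B3LYP-D3(BJ)/def2-SVP in the gas phase that comes to -50.2 kcal/mol.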